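`CCC(=O)[C@H:5]1[CH2:1][C:3](C(F)(F)F)=[N:8]1>>CCC(=O)/[CH:5]=[N:8]/[C:3](C(F)(F)F)=[CH2:1]`

`CC(=O)c1ccc([C@@H:5]2[CH2:1][C:3](C(F)(F)F)=[N:8]2)cc1>>CC(=O)c1ccc(/[CH:5]=[N:8]/[C:3](C(F)(F)F)=[CH2:1])cc1`

Read from left to right, both reactions drawn here are of one class: each is a four-electron ring opening of a 1-azetine.

What stays the same in both reactions is the ring: four atoms, C1, C3, N8 and C5, with a double bond between C3 and N8. C1 is a methylene carbon, C3 bears a trifluoromethyl group, and C5 bears one hydrogen and the group that tells the two members apart. The bond changes as drawn are also shared. C1-C5 breaks, and no bond forms between atoms that were unbonded in the ring. C1-C3 rises to a double bond, N8-C5 rises to a double bond, and C3-N8 drops to a single bond.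

The one group that is changed sits directly on C5, an atom of the breaking bond. In the propanoyl member, the carbonyl carbon of a ketone is bonded to C5, and an ethyl group completes that ketone. In the 4-acetylphenyl member, C5 is bonded to one carbon of a benzene ring, and an acetyl group stands on the ring carbon opposite that attachment.

Each product is an open chain. C1 is now a terminal methylene, C3 keeps the trifluoromethyl group, N8 links C3 and C5, and C5 keeps its hydrogen and the group of its member. The ketone carbonyl of each group takes no part in the bond changes as drawn.

The level B3LYP-D3(BJ)/def2-SVP and the gas phase hold for every barrier here; both members' barriers are counted from the reactant at its lowest located minimum; at 1.0 kcal/mol or less a gap counts as too close to call; no structure is optimised anew for the other kind of energy: geometries and harmonic frequencies are those of B3LYP-D3(BJ)/def2-SVP; a free energy here means 298.15 K and an ideal gas at 1 atm for every molecule.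

The barriers in electronic energy are 31.7 kcal/mol for the propanoyl member and 26.2 kcal/mol for the 4-acetylphenyl member; the gap is 5.5 kcal/mol, and the lower barrier is the 4-acetylphenyl member's.

For the propanoyl member the barrier in free energy is 29.8 kcal/mol, for the 4-acetylphenyl member it is 24.5 kcal/mol; between the two lies a gap of 5.3 kcal/mol, the 4-acetylphenyl member being the lower.

The change from electronic energy to free energy moves the propanoyl member's barrier by -1.9 kcal/mol and the 4-acetylphenyl member's by -1.7 kcal/mol; the gap between the two, counted as the 4-acetylphenyl member's barrier less the propanoyl member's, changes from -5.5 kcal/mol to -5.3 kcal/mol, by 0.2 kcal/mol.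

Across 399 counted pairs of 336 reactions in this class, by size, the median move is 1.6 kcal/mol for a barrier and 0.3 kcal/mol for a gap, and eight gaps of ten move by 0.7 kcal/mol or less; where the gap is called in electronic energy, in 266 pairs, the order holds in free energy in 251, turns in none and is too close to call in 15; this pair is one of those counted.

Should a further pair of this class come up, the gap in electronic energy carries over to free energy as it is, within 0.7 kcal/mol in eight cases of ten; against a gap's 0.3 kcal/mol, a barrier's own median move is 1.6 kcal/mol: twice as much or more; the 0.7 kcal/mol comes from the spread of the gaps' moves and holds nothing of the error of the harmonic treatment.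

With 0.2 kcal/mol, the move of this pair's gap lies within the 0.7 kcal/mol that eight of ten keep; the pair's order holds: the 4-acetylphenyl member has the lower barrier in electronic energy and in free energy.

How often such an estimate holds was counted on some computed cases of the class; for further cases it may hold less often.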